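The 2-chlorophenyl member: `C[CH:4]=[C:7]=O.Clc1ccccc1[CH:8]=[O:2]>>C[C@@H:4]1[C:7](=O)[O:2][C@H:8]1c1ccccc1Cl`. The 3,5-difluorophenyl member: `C[CH:4]=[C:7]=O.Fc1cc(F)cc([CH:8]=[O:2])c1>>C[C@H:4]1[C:7](=O)[O:2][C@@H:8]1c1cc(F)cc(F)c1`.

As drawn, from left to right, either reaction is a [2+2] cycloaddition of a ketene with a carbonyl compound to a beta-lactone.

Common to both reactions is the ketene partner, a chain of C4, C7 and one oxygen, with C4 carrying a methyl group and one hydrogen, and C7 doubly bonded to C4 and to that oxygen. Common too is the reacting part of the other partner, an aldehyde whose carbonyl carbon C8 carries one hydrogen and is doubly bonded to O2. In the 2-chlorophenyl member and the 3,5-difluorophenyl member alike, two bonds form: C4-C8 joins the methyl-bearing ketene carbon to the aldehyde carbon, and C7-O2 joins the carbonyl carbon of the ketene to the aldehyde oxygen. No bond is drawn as breaking. C4-C7 drops to a single bond, and C8-O2 drops to a single bond. The one group that differs is the aryl ring on C8, and it sits directly on an atom that gains a bond. In the 2-chlorophenyl member, chlorine stands on the ring carbon adjacent to the one attached to C8; in the 3,5-difluorophenyl member, fluorine stands on the two ring carbons meta to that one. Each product contains a four-membered ring. That ring runs C4, C7, O2, C8 and back to C4, with the methyl group on C4, an exocyclic carbonyl oxygen on C7 and the aryl group on C8, and each product is drawn as one stereoisomer.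

The kind of energy and the level stay the same throughout: electronic energy, at B3LYP-D3(BJ)/def2-SVP; which barrier is the lower is said only for gaps over 1.0 kcal/mol; for either member a barrier is the height above the separated molecules; each structure is the one optimised in the gas phase, and the solvent model is laid on it by a single point. The 2-chlorophenyl member comes to a barrier of 14.8 kcal/mol in the gas phase, the 3,5-difluorophenyl member to one of 16.1 kcal/mol: the two lie 1.3 kcal/mol apart, and the 2-chlorophenyl member has the lower barrier. The 2-chlorophenyl member's barrier stands at 13.6 kcal/mol and the 3,5-difluorophenyl member's at 15.1 kcal/mol in a conductor-like polarizable continuum model of acetonitrile: the two lie 1.5 kcal/mol apart, and the 2-chlorophenyl member has the lower barrier. Between the gas phase and the conductor-like model of acetonitrile the two barriers move by -1.2 kcal/mol (the 2-chlorophenyl member) and -1.0 kcal/mol (the 3,5-difluorophenyl member); the gap, the 3,5-difluorophenyl member's barrier less the 2-chlorophenyl member's, goes from +1.3 kcal/mol to +1.5 kcal/mol: a move of 0.2 kcal/mol. With 455 pairs of 355 reactions of this class counted, by size, the median move is 0.9 kcal/mol for a barrier and 0.7 kcal/mol for a gap, and eight gaps of ten move by 1.5 kcal/mol or less; where the gap is called in the gas phase, in 332 pairs, the order holds in the conductor-like model of acetonitrile in 306, turns in 5 and is too close to call in 21; the count holds this pair too. Turning to a further pair of the class, what the gap is in the gas phase serves as the estimate in the conductor-like model of acetonitrile, and 1.5 kcal/mol is what eight of ten keep within; against a gap's 0.7 kcal/mol, a barrier's own median move is 0.9 kcal/mol: more, but not twice as much; none of these numbers says how accurate the continuum model is. With 0.2 kcal/mol, the move of this pair's gap lies within the 1.5 kcal/mol that eight of ten keep; the pair's order holds: the 2-chlorophenyl member has the lower barrier in the gas phase and in the conductor-like model of acetonitrile.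

How often such an estimate holds was counted on some computed cases of the class; for further cases it may hold less often.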